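What does the step `Cc1ccc(S(=O)(=O)c2nc(C)cc(OC[CH:4]=[CH2:3])[c:8]2)cc1>>Cc1ccc(S(=O)(=O)c2nc(C)cc3[c:8]2[C@@H:4]([CH2:3])CO3)cc1` demand of its atoms, and how high is its barrier? In the reactant, C8 is the ring carbon with the open valence. It stands between the ring carbon bearing the sulfonyl group and the ring carbon bearing the ether oxygen. C4 is the inner alkene carbon, joined to the methylene next to that oxygen, and C3 is the terminal methylene. Read left to right, the step is a five-membered ring closure by an aryl radical on an allyl group. C4-C8 forms, and no bond breaks. C3-C4 turns into a single bond, and in the product the open valence stands on C3. There, C4 is a ring member bearing C3 as a side group.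

Two questions are open. How far apart are C4 and C8 at the transition state? And how much has C3-C4 changed there? The calculation yields C4-C8 at 2.36 Å at the saddle point and C3-C4 measuring 1.34 Å at the saddle. Set beside that stands C3-C4 measuring 1.33 Å at the start of the path. Both bonds are single in the drawn product, which appears with a C4-C8 length of 1.52 Å at the end of the path and C3-C4 measuring 1.49 Å at the path's product end.

How large is the barrier, and where does the step finish? For the energies, the scale is gas-phase electronic energy, from the minimum at the start of the path. The neural network potential OrbMol v2 yielded the energies and structures. The step has a 2.3 kcal/mol barrier. It closes with a -35.4 kcal/mol reaction energy between the path's two minima. The path was traced from one initial conformer. The potential approximates ωB97M-V with def2-TZVPD.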